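I start from the drawing, `C/[C:10]([CH3:8])=[C:1](\C)[CH-:2][N+:4]#[C:9]c1c(F)c(F)c(F)c(F)c1F>>C[C:10](=[CH2:8])/[C:1](C)=[CH:2]\[N:4]=[CH:9]\c1c(F)c(F)c(F)c(F)c1F`, and from what sits on each reacting atom. C8 is a methyl carbon on C10, and C10 carries a second methyl group. C10 is double-bonded to C1, which holds a methyl group of its own. C1 is joined to C2, a carbon with one hydrogen and a formal negative charge. Next to it stands N4 with a formal positive charge, triple-bonded to C9. C9 has no hydrogen on the left and carries a benzene ring with five fluorines on it.

As drawn, from left to right, this step is a [1,6] shift of hydrogen from a methyl group, cis to the dipole on the far carbon of the vinyl group, to the nitrile carbon of a C-vinyl nitrile ylide, giving a 2-azatriene.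

On the right, the former H8 sits on C9, and C8 is a methylene end. H8 must leave C8 and end on C9, so H8-C8 breaks and H8-C9 forms. As drawn, C8-C10 rises to a double bond, C1-C2 rises to a double bond, C10-C1 drops to a single bond and N4-C9 drops to a double bond.

The saddle point and the minima on both sides were optimised at B3LYP-D3(BJ)/def2-SVP, and each other level is a single point on those geometries. How high is the pass for H8 at each level? Where does the product lie? And how far does each level stand from the geometry's own?

What follows is electronic energy at B3LYP-D3(BJ)/def2-SVP in the gas phase, with each barrier counted from the reactant at its lowest located minimum, wherever nothing else is named.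

H8 crosses from C8 to C9 over a barrier of 10.8 kcal/mol in electronic energy above the reactant at its lowest located minimum at B3LYP-D3(BJ)/def2-SVP in the gas phase. The next level shares its basis set with the geometry's own and yields a barrier of 9.3 kcal/mol in electronic energy above the reactant at its lowest located minimum at PBE0-D3(BJ)/def2-SVP//B3LYP-D3(BJ)/def2-SVP in the gas phase. The three remaining levels share another basis set. The first of them yields a barrier of 14.5 kcal/mol in electronic energy above the reactant at its lowest located minimum at M06-2X/def2-TZVP//B3LYP-D3(BJ)/def2-SVP in the gas phase. The second has a barrier of 13.0 kcal/mol in electronic energy above the reactant at its lowest located minimum at ωB97M-V/def2-TZVP//B3LYP-D3(BJ)/def2-SVP in the gas phase, and the third has a barrier of 12.8 kcal/mol in electronic energy above the reactant at its lowest located minimum at ωB97X-D/def2-TZVP//B3LYP-D3(BJ)/def2-SVP in the gas phase.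

Now the product end of the step. The geometry's own level has a reaction energy of -25.5 kcal/mol in electronic energy between the reactant and the product, each at its lowest located minimum at B3LYP-D3(BJ)/def2-SVP in the gas phase. The level with the same basis set has a reaction energy of -25.0 kcal/mol in electronic energy between the reactant and the product, each at its lowest located minimum at PBE0-D3(BJ)/def2-SVP//B3LYP-D3(BJ)/def2-SVP in the gas phase. For the other basis set, the calculation has a reaction energy of -27.7 kcal/mol in electronic energy between the reactant and the product, each at its lowest located minimum at M06-2X/def2-TZVP//B3LYP-D3(BJ)/def2-SVP in the gas phase. Next comes a reaction energy of -28.8 kcal/mol in electronic energy between the reactant and the product, each at its lowest located minimum at ωB97M-V/def2-TZVP//B3LYP-D3(BJ)/def2-SVP in the gas phase, and then a reaction energy of -26.1 kcal/mol in electronic energy between the reactant and the product, each at its lowest located minimum at ωB97X-D/def2-TZVP//B3LYP-D3(BJ)/def2-SVP in the gas phase.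

Back to the pass for H8, level by level, in the same order. For the level that shares the basis set, in electronic energy in the gas phase, the change from B3LYP-D3(BJ)/def2-SVP to PBE0-D3(BJ)/def2-SVP//B3LYP-D3(BJ)/def2-SVP lowers the barrier, counted from the reactant at its lowest located minimum, by 1.5 kcal/mol. With the other basis set, in electronic energy in the gas phase, the change from B3LYP-D3(BJ)/def2-SVP to M06-2X/def2-TZVP//B3LYP-D3(BJ)/def2-SVP raises the barrier, counted from the reactant at its lowest located minimum, by 3.7 kcal/mol. Next in line, in electronic energy in the gas phase, the change from B3LYP-D3(BJ)/def2-SVP to ωB97M-V/def2-TZVP//B3LYP-D3(BJ)/def2-SVP raises the barrier, counted from the reactant at its lowest located minimum, by 2.2 kcal/mol. And for the third of that group, in electronic energy in the gas phase, the change from B3LYP-D3(BJ)/def2-SVP to ωB97X-D/def2-TZVP//B3LYP-D3(BJ)/def2-SVP raises the barrier, counted from the reactant at its lowest located minimum, by 2.0 kcal/mol.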